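Read the drawing of `c1cncc([C:4]2=[CH:6]CCC2)c1` first. C4 bears the pyridyl group and one methylene of the five-membered ring; C6, its partner in the double bond, bears one hydrogen and one ring methylene. The other molecule, `[CH:5]#[N+:7][S-:3]`, is a chain of three heavy atoms: C5 with its hydrogen at one end, N7 in the middle with a formal positive charge, and S3 at the far end with a formal negative charge.

What has to be settled before anything else? The chain has two different ends and the double bond has two different carbons, so two pairings exist. Path 1 is `[CH:5]#[N+:7][S-:3].c1cncc([C:4]2=[CH:6]CCC2)c1>>c1cncc([C@@:4]23CCC[C@@H:6]2[CH:5]=[N:7][S:3]3)c1`, with C5-C6 and S3-C4 as the new bonds. Path 2 is `[CH:5]#[N+:7][S-:3].c1cncc([C:4]2=[CH:6]CCC2)c1>>c1cncc([C@:4]23CCC[C@H:6]2[S:3][N:7]=[CH:5]3)c1`, with C5-C4 and S3-C6 as the new bonds. Two bonds form on each path, and on both C4-C6 drops to a single bond and C5-N7 drops from a triple to a double bond. The pyridyl group ends on the ring-fusion carbon bonded to sulfur on path 1 and on the ring-fusion carbon bonded to C5 on path 2.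

What could be said from the structures alone? The forecaster reasoned that the pyridyl group would concentrate the alkene's highest occupied orbital on C6 and leave C4 best able to carry positive character. It reasoned that the electrophilic end C5 should pair with C6 and that the soft sulfur end S3 should pair with C4. The forecaster argued that path 2 would force the compact carbon-carbon bond onto the carbon bearing the pyridyl group. The forecaster expected that path 1 would have the lower barrier. It reasoned that the pyridyl ring would weaken the polarization and narrow the gap between the barriers.

Unless something else is named, an energy here is an electronic energy at ωB97M-V/def2-TZVP on geometries from B3LYP-D3(BJ)/def2-SVP in the gas phase, and a barrier is counted from the separated molecules. On the order of the two barriers, the blind forecast that path 1 would have the lower barrier does not hold: the barrier in electronic energy above the separated molecules at ωB97M-V/def2-TZVP//B3LYP-D3(BJ)/def2-SVP in the gas phase on path 2, 7.4 kcal/mol, is lower than that on path 1, 8.5 kcal/mol. The blind forecast of 2.5 kcal/mol for the gap by which path 1 would lie below the other, both barriers taken in electronic energy above the separated molecules at ωB97M-V/def2-TZVP//B3LYP-D3(BJ)/def2-SVP in the gas phase, came out 3.6 kcal/mol too large.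

Two heights say nothing of shape, so what do the structures at the top of each path look like? The charges are IAO charges and the bond orders are of Wiberg's kind, in the IAO basis, at B3LYP-D3(BJ)/def2-SVP. On path 1 the optimised saddle point has 2.17 Å for C5-C6 and 3.06 Å for S3-C4 at the transition state of path 1. On path 2 the corresponding structure shows 2.23 Å for C5-C4 and 2.75 Å for S3-C6 at the transition state of path 2. Do these structures stand close to the reactants or close to the product? The transition state is early in both paths. And do the two new bonds of path 2 keep pace with each other? C5-C4 and S3-C6 are about equally far along at the transition state of path 2.

How much weight can the energy comparison bear? Of the levels tried, a minority name the same path as ωB97M-V/def2-TZVP. The barrier in electronic energy above the separated molecules at ωB97M-V/def2-TZVP//B3LYP-D3(BJ)/def2-SVP in the gas phase of path 2 lies 1.1 kcal/mol below that of path 1. On that comparison, path 2 is favoured over path 1, of the paths computed.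

What sets the two saddle points apart? Take sulfur, the atom that changes partner between the paths. The charge on S3 at the transition state of path 1, -0.02 e, and that at the transition state of path 2, 0.00 e, are about the same. Next come the two alkene carbons. Path 1 has a charge of 0.03 e on C4 at the transition state of path 1 and a charge of -0.16 e on C6. Path 2 has a charge of -0.03 e on C4 at the transition state of path 2 and a charge of -0.12 e on C6. And the carbon end of the chain? Path 1 shows a charge of -0.05 e on C5 at the transition state of path 1, and path 2 shows a charge of -0.03 e on C5 at the transition state of path 2.

Do the two products differ in energy? The reaction energy in electronic energy between the separate, relaxed molecules of the two sides at ωB97M-V/def2-TZVP//B3LYP-D3(BJ)/def2-SVP in the gas phase on path 1, -51.1 kcal/mol, and that on path 2, -51.8 kcal/mol, are about the same.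

One check remains: the same two saddle points at the level of the geometries. The barrier in electronic energy above the separated molecules at B3LYP-D3(BJ)/def2-SVP in the gas phase on path 1, 2.1 kcal/mol, and that on path 2, 3.0 kcal/mol, are about the same.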